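`CC(=O)[CH:4]=[N+:3]=[N-:1].CC/[CH:7]=[N:9]/C`

Five atoms, C4, N3, N1, N9 and C7, make up the ring in which the bonds change in `CC(=O)[CH:4]=[N+:3]=[N-:1].CC/[CH:7]=[N:9]/C>>CC[C@H:7]1[C@H:4](C(C)=O)[N:3]=[N:1][N:9]1C`. As drawn, from left to right, this step is a 1,3-dipolar cycloaddition of a diazo compound to an imine. Partner A is `CC(=O)[CH:4]=[N+:3]=[N-:1]`, which bears N1, N3 and C4, and partner B is `CC/[CH:7]=[N:9]/C`, which bears C7 and N9.

Reading the drawing, two new bonds close the ring: C4-C7 and N1-N9. On the way to the product, C4-N3 drops to a single bond, and C7-N9 drops to a single bond. N3-N1 is drawn double on both sides of the arrow. As for the groups on the reacting atoms, C4 carries a hydrogen and the acetyl group, C7 carries a hydrogen and the ethyl group, and N9 carries the methyl group. That leaves plenty to ask. How close do the two molecules come at the top of the climb? How far have the bonds changed by then? Which partner hands charge to the other? What does it cost to bend each one into shape? How high is the barrier, and where does the step end?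

The optimised saddle point has 2.07 Å for C4-C7 and 2.08 Å for N1-N9 at the transition state. At the transition state the carbonyl group on C4 is s-trans. Set against those distances stand C4-C7 measuring 1.54 Å at the product end of the path and N1-N9 measuring 1.36 Å.

For the bonding picture, the charges are IAO charges and the bond orders are of Wiberg's kind, in the IAO basis, at B3LYP-D3(BJ)/def2-SVP. The saddle point carries a bond order of 0.45 for C4-C7 at the transition state and a bond order of 0.38 for N1-N9. The bonds inside each partner show a bond order of 1.14 for C4-N3, a bond order of 1.47 for C7-N9 and a bond order of 2.30 for N3-N1. In terms of progress, C4-C7 has covered 46% of the way to its product bond order, and N1-N9 has covered 32% of the way to its product bond order. On average the two forming bonds stand at 39% of their change in bond order, and the transition state is early. Following the whole path, along the path the bonds change in one stage.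

As for the flow of charge, partner A has given up 0.06 e of charge at the transition state, and partner B has taken up 0.06 e of charge at the transition state.

Now the energy. The setting, unless another is named: electronic energy, M06-2X/def2-TZVP//B3LYP-D3(BJ)/def2-SVP, the gas phase, with a barrier measured from the separated molecules. Turning to the price of bending the two molecules, the electronic distortion energy of partner A at B3LYP-D3(BJ)/def2-SVP in the gas phase, 29.1 kcal/mol, is larger than that of partner B, 12.7 kcal/mol. Between the bent partners the calculation finds an electronic interaction energy of -20.5 kcal/mol between the two distorted partners at the transition state at B3LYP-D3(BJ)/def2-SVP in the gas phase. The climb itself comes out as a 26.3 kcal/mol barrier in electronic energy above the separated molecules at M06-2X/def2-TZVP//B3LYP-D3(BJ)/def2-SVP in the gas phase. The step ends with a -19.2 kcal/mol reaction energy in electronic energy between the separate, relaxed molecules of the two sides at M06-2X/def2-TZVP//B3LYP-D3(BJ)/def2-SVP in the gas phase.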